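On seeing `Fc1cccc([C:3]2=[C:5](Cl)[CH2:1][C:7](=[O:9])[CH2:2]2)c1>>[O+:9]#[C-:7].Fc1cccc([C:3]([C:5](Cl)=[CH2:1])=[CH2:2])c1`, the forecaster thought that C7 would leave the ring together with O9 and that both ring bonds to C7 would go in one event. The step drawn here, read from left to right, is a cheletropic loss of carbon monoxide from a cyclic ketone to a diene.

The drawn reactant has a five-membered ring with one ketone group. In it, C7 carries O9 and is bonded to the methylene carbons C1 and C2. C3 bears the fluorophenyl group, C5 bears chlorine, and C3 and C5 share the ring double bond. Across the step, C1-C7 and C2-C7 break. C5-C3 drops to a single bond, while C1-C5 and C3-C2 each rise to a double bond and C7-O9 rises to a triple bond. The products are carbon monoxide and a diene that keeps chlorine on C5 and the fluorophenyl group on C3.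

The forecaster reasoned that a fragmentation of this kind should demand strongly forcing thermal conditions. It argued that the aryl group and the chlorine should both stabilize the incipient diene. It concluded that the barrier should lie somewhat beneath that of the bare parent.

The forecaster expected the two breaking bonds to be unequally advanced at the transition state. It reasoned, mistakenly, that the fluorophenyl group should delocalize emerging electron density at C2 more effectively than chlorine would at C1; in fact each group sits on the middle carbon of the allyl unit concerned, where it cannot delocalize that density. The forecaster concluded that C2-C7 should be the longer bond and that C1-C7 should trail it.

The forecaster pictured both bonds well beyond their reactant lengths and the carbon-oxygen bond short of its final length, and it concluded that the transition state should sit roughly midway along the coordinate.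

The optimised saddle point has a single imaginary frequency of 504i cm-1, and the path runs in one stage. The calculation begins with a C1-C7 distance of 1.53 Å at the reactant end of the path and a C2-C7 distance of 1.53 Å. The optimised structure then has a C1-C7 distance of 2.16 Å at the transition state. The forecast of 1.95 Å for C1-C7 is 0.21 Å shorter than the calculated value. On the other side of C7, the computed geometry has a C2-C7 distance of 2.08 Å. The forecast of 2.25 Å for C2-C7 is 0.17 Å longer than the calculated value. The guess that C2-C7 would be the longer of the two bonds does not hold.

The motion of the saddle point itself comes next: of the stretching of the two breaking bonds in the imaginary mode, C1-C7 makes up 44%.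

Charges are IAO charges and bond orders are Wiberg bond orders in the IAO basis, at B3LYP-D3(BJ)/def2-SVP. For the two ring bonds to C7, the bond order of C1-C7 at the transition state, 0.39, and that of C2-C7, 0.43, are about the same. In the computed structure, C1-C7 has made 60% of its change in bond order at the transition state, and C2-C7 has made 56% of its change in bond order. C1-C7 and C2-C7 are about equally far along at the transition state. Within the emerging diene, the calculation has a C1-C5 bond order of 1.42 at the transition state, a C3-C2 bond order of 1.38 and a C5-C3 bond order of 1.34. The departing fragment shows a C7-O9 bond order of 2.26. C7 itself carries a charge of 0.40 e on C7 at the reactant end of the path and a charge of 0.21 e on C7 at the transition state. The blind forecast that the transition state would be central holds: this is a central transition state.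

The energies remain. The level is ωB97M-V/def2-TZVP//B3LYP-D3(BJ)/def2-SVP in the gas phase and the energies are given in free energy (low modes after Grimme, 1 M), unless something else is named; a barrier is counted from the reactant at its lowest located minimum. For the overall step, the computed result is a reaction energy in free energy (low modes after Grimme, 1 M) between the separate, relaxed molecules of the two sides at ωB97M-V/def2-TZVP//B3LYP-D3(BJ)/def2-SVP in the gas phase that comes to 12.6 kcal/mol. The climb itself comes out as a barrier of 54.3 kcal/mol in free energy (low modes after Grimme, 1 M) above the reactant at its lowest located minimum at ωB97M-V/def2-TZVP//B3LYP-D3(BJ)/def2-SVP in the gas phase. The blind forecast of 47.0 kcal/mol for the barrier in free energy (low modes after Grimme, 1 M) above the reactant at its lowest located minimum at ωB97M-V/def2-TZVP//B3LYP-D3(BJ)/def2-SVP in the gas phase lies 7.3 kcal/mol under the calculated value.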